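The first thought on seeing `C/[N:4]=[C:9](\c1ccccc1)[O:6][c:7]1ccccc1>>C[N:4]([C:9](c1ccccc1)=[O:6])[c:7]1ccccc1` concerns the ring carbon C7. As drawn, from left to right, this step is a Chapman rearrangement. As drawn, C7 is attached to O6 on the left and to N4 on the right, and C9 carries its phenyl ring on both sides. N4 keeps its methyl group throughout. The C7-N4 bond forms and the C7-O6 bond breaks. O6-C9 rises to a double bond, and C9-N4 drops to a single bond.

The forecaster pictured an attack of N4 on C7 of the nucleophilic aromatic type. It reasoned that C7 would become briefly tetrahedral, with partial negative charge spread into the migrating ring. The forecaster argued that the unsubstituted phenyl ring would offer no help with that charge. It judged N4 to be only a modest nucleophile since its lone pair belongs to the imine. The forecaster pictured a ring of N4, C9, O6 and C7 at the transition state. That ring should force poor orbital overlap for both the forming and the breaking bond. The forecaster inferred the height of the barrier from these handicaps. It assumed that C7 would be attacked and released in a concerted event. The forecaster expected C7-N4 and C7-O6 to be long and similar at the transition state, with C7-N4 marginally the longer. The forecaster thought the pull toward the amide might shift the transition state toward the reactant, but it concluded that the geometry of the ring would keep it central.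

The geometry of the saddle point comes next. The optimised structure has a single imaginary frequency of 592i cm-1. C7-N4 makes up 47% of the stretching of the two forming and breaking bonds in the imaginary mode, and C7-O6 makes up 53% of the stretching of the two forming and breaking bonds in the imaginary mode. Along the path the bonds change in one stage.

The breaking bond starts as C7-O6 at 1.38 Å at the reactant end of the path, and the saddle point has C7-O6 at 1.69 Å at the transition state. The forecast of 1.90 Å for C7-O6 was 0.21 Å too long. The forming bond ends as C7-N4 at 1.42 Å at the product end of the path, and the saddle point has C7-N4 at 1.82 Å at the transition state. The forecast of 1.98 Å for C7-N4 was 0.16 Å too long.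

How far have the bonds come at this point? Charges are IAO charges and bond orders are Wiberg bond orders in the IAO basis, at B3LYP-D3(BJ)/def2-SVP. The two bonds to the migrating carbon carry a bond order of 0.51 for C7-N4 at the transition state and a bond order of 0.58 for C7-O6. The two bonds to C9 carry a bond order of 1.25 for O6-C9 and a bond order of 1.53 for C9-N4. The two heteroatoms begin as O6 with a charge of -0.32 e at the reactant end of the path and N4 with a charge of -0.32 e. Their counterparts on the saddle are O6 with a charge of -0.39 e at the transition state and N4 with a charge of -0.23 e. C7-N4 has made 49% of its change in bond order, and C7-O6 has made 40% of its change in bond order. On average the two forming and breaking bonds stand at 44% of their change in bond order. The blind forecast that the transition state would be central holds: the saddle point is central.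

Energies remain. What follows is electronic energy at M06-2X/def2-TZVP on geometries from B3LYP-D3(BJ)/def2-SVP in the gas phase wherever nothing else is named, with each barrier counted from the reactant at its lowest located minimum. The step as a whole has a reaction energy in electronic energy between the separate, relaxed molecules of the two sides at M06-2X/def2-TZVP//B3LYP-D3(BJ)/def2-SVP in the gas phase that comes to -19.0 kcal/mol. Continuum models add a surrounding medium to the description. In one such treatment, going from the gas phase to the SMD (solvation model based on density) continuum model of acetonitrile at B3LYP-D3(BJ)/def2-SVP, in electronic energy, lowers the barrier, counted from the reactant at its lowest located minimum, by 2.1 kcal/mol. In another, going from the gas phase to the SMD (solvation model based on density) continuum model of toluene at B3LYP-D3(BJ)/def2-SVP, in electronic energy, lowers the barrier, counted from the reactant at its lowest located minimum, by 1.5 kcal/mol. For the height of the climb itself, keeping the structures of the saddle point and of the minima on both sides as B3LYP-D3(BJ)/def2-SVP gave them, the barrier in electronic energy above the reactant at its lowest located minimum in the gas phase is 39.3 kcal/mol at B3LYP-D3(BJ)/def2-SVP, 39.8 kcal/mol at B3LYP-D3(BJ)/6-31G(d), 37.7 kcal/mol at PBE0-D3(BJ)/def2-TZVP, 40.2 kcal/mol at ωB97M-V/def2-TZVP and 43.0 kcal/mol at M06-2X/def2-TZVP. The blind forecast of 40.0 kcal/mol for the barrier in electronic energy above the reactant at its lowest located minimum at M06-2X/def2-TZVP//B3LYP-D3(BJ)/def2-SVP in the gas phase was 3.0 kcal/mol too low.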